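Begin at the reactant end of the path, before any bond has started to change. What do you have in front of you? You have this reaction: `C/[N:9]=[N+:4](\C)[N-:6]C.CC[C:1]#[CH:8]>>CC[C:1]1=[CH:8][N:9](C)[N:4](C)[N:6]1C`. As drawn, from left to right, this step is a 1,3-dipolar cycloaddition of an azimine to an alkyne.

Take the azimine atom by atom: `C/[N:9]=[N+:4](\C)[N-:6]C`. It is an open chain of three nitrogens, N9, N4 and N6. N9 is joined to N4 by a double bond, and N4 is joined to N6 by a single bond. Where are the charges? N4 bears a formal plus charge and N6 a formal minus charge, and the molecule as a whole is neutral. Each of the three nitrogens carries one methyl group, and the chain bears nothing else.

Now the alkyne: `CC[C:1]#[CH:8]`. C1 and C8 are joined by a triple bond. C8 is the terminal carbon and carries one hydrogen. C1 carries an ethyl group, and the methylene end of that group is the atom next to the triple bond. The two alkyne carbons therefore differ as drawn, with a hydrogen on one and an ethyl group on the other.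

What has to happen to reach the product, `CC[C:1]1=[CH:8][N:9](C)[N:4](C)[N:6]1C`? Two bonds form, and they join the two ends of the nitrogen chain to the two alkyne carbons. N9-C8 is a new bond, and it links the nitrogen at the double-bonded end of the chain to the carbon bearing the hydrogen. N6-C1 is the other new bond, and it links the nitrogen with the formal minus charge to the carbon bearing the ethyl group.

Does anything break? No bond is lost outright. N9-N4 drops to a single bond. C8-C1, a triple bond in the alkyne, is a double bond in the product. The drawing of the product carries no formal charges.

Now count the atoms of the product ring: C1, C8, N9, N4 and N6, five in all. The ethyl group stays on C1 and the hydrogen on C8, and the three methyl groups stay on N9, N4 and N6. At the saddle point the reacting atoms form a ring of five atoms.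

A bond's progress is the share made of its change in Wiberg bond order from end to end of the path; the energies, electronic, in the gas phase, at B3LYP-D3(BJ)/def2-SVP, count from the complex of the two partners. This step's barrier is 17.8 kcal/mol and its reaction energy -44.8 kcal/mol. The saddle point in numbers: N9-C8 2.09 Å (bond order 0.35) and N6-C1 2.24 Å (bond order 0.29). The 158 steps of its class, computed alike, have a median of 30% for how far the two forming bonds have come at the saddle point, and eight of ten lie between 28% and 32%; here it is 31% on the mean: this step lies at the upper edge of that span, within a point of its end. Up to a reaction energy of -51.5 kcal/mol, their median, these steps make up the more downhill half, with saddle points at a median of 29%; the other half at 30%: within a point of each other: in this class the two halves do not part; this step is of the less downhill half. Three classes computed alike, in the order of their median reaction energies, each with that median and with the median of how far the bonds have come at its saddle points: this step's own class, 158 steps: -51.5 kcal/mol, 30%; 43 steps of the kind a 4 pi electrocyclic ring closure of a pentadienyl cation: -19.5 kcal/mol, 29%; 143 steps of the kind a [2+2] cycloreversion of a beta-lactone to a ketene and a carbonyl compound: +25.4 kcal/mol, 62%. On a next step of this step's class allow for 2 points to either side of the class's median: eight of ten or more of its steps lie within that.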